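Here is the step as drawn: `C=C(c1ncco1)/[CH:1]=[CH:8]\[CH:7]=[CH:2]/[CH3:9]>>C=C(c1ncco1)[CH2:1]/[CH:8]=[CH:7]\[CH:2]=[CH2:9]`. On the left, C9 is the carbon of a methyl group at one end of the chain, and H9 is one of its three hydrogens. C9 is joined to C2, and C2 and C7 share a double bond. C7 is joined to C8, and C8 and C1 share the second double bond of the chain. C1 carries one hydrogen. Its other neighbour is a carbon that holds two groups: a methylene end and an oxazole ring. That carbon and both of its groups are drawn alike on the two sides of the arrow.

Reading across, H9-C9 breaks and H9-C1 forms. C9-C2 rises to a double bond, and so does C7-C8. C2-C7 drops to a single bond, and so does C8-C1. C9 ends up as a new methylene end, and C1 ends up with two hydrogens.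

The step drawn here, read from left to right, is a [1,5]-sigmatropic hydrogen shift.

The structures of the saddle point and of the minima on both sides were optimised at B3LYP-D3(BJ)/def2-SVP, and every other level here is a single point on them. How high is the pass for H9 on its way from C9 to C1? How far does that figure differ from one level to the next?

Unless the sentence names something else, read every energy as electronic energy at B3LYP-D3(BJ)/def2-SVP in the gas phase and every barrier as measured from the reactant at its lowest located minimum.

Carrying H9 across costs a 37.1 kcal/mol barrier above the reactant at its lowest located minimum, in electronic energy at B3LYP-D3(BJ)/def2-SVP in the gas phase. Between the two ends of the step stands a reaction energy that comes to 2.6 kcal/mol between the reactant and the product, each at its lowest located minimum, in electronic energy at B3LYP-D3(BJ)/def2-SVP in the gas phase.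

Now the first single point, with the Pople-type basis set. For the passage of H9, the calculation arrives at a 39.3 kcal/mol barrier above the reactant at its lowest located minimum, in electronic energy at ωB97X-D/6-311+G(d,p)//B3LYP-D3(BJ)/def2-SVP in the gas phase. Set against B3LYP-D3(BJ)/def2-SVP, ωB97X-D/6-311+G(d,p)//B3LYP-D3(BJ)/def2-SVP raises the barrier, counted from the reactant at its lowest located minimum, by 2.2 kcal/mol; both barriers are in electronic energy in the gas phase. The two ends of the step are then separated by a reaction energy that comes to 1.4 kcal/mol between the reactant and the product, each at its lowest located minimum, in electronic energy at ωB97X-D/6-311+G(d,p)//B3LYP-D3(BJ)/def2-SVP in the gas phase.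

The second single point keeps the name of the method and takes another basis set. Here the pass stands at a 39.9 kcal/mol barrier above the reactant at its lowest located minimum, in electronic energy at ωB97X-D/def2-TZVP//B3LYP-D3(BJ)/def2-SVP in the gas phase. For reactant and product, this single point has a reaction energy that comes to 1.6 kcal/mol between the reactant and the product, each at its lowest located minimum, in electronic energy at ωB97X-D/def2-TZVP//B3LYP-D3(BJ)/def2-SVP in the gas phase. Set against B3LYP-D3(BJ)/def2-SVP, ωB97X-D/def2-TZVP//B3LYP-D3(BJ)/def2-SVP raises the barrier, counted from the reactant at its lowest located minimum, by 2.8 kcal/mol; both barriers are in electronic energy in the gas phase.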